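`C[C-:5](O)/[NH+:8]=[CH:1]/N.[CH4:3]`

Bonds to make and break, C1-C3, C5-H3 and C3-H3, read off this reaction: `C[C-:5](O)/[NH+:8]=[CH:1]/N.[CH4:3]>>C[CH:5](O)[NH:8][CH:1](N)[CH3:3]`. The bonds that change in this step: a carbon-carbon bond forms, a carbon-hydrogen bond forms, a carbon-hydrogen bond breaks and a carbon-nitrogen double bond becomes a single bond; the members of its class, steps that start from two molecules, drawn from a public data set and recomputed here, share this pattern. For the class it counts which bonds change and which of them share an atom, nothing else in the molecules; no member has more than 9 non-hydrogen atoms.

Two molecules go in. The first is an open chain with two formal charges on neighbouring atoms, minus on C5 and plus on N8, and its net charge is zero. C5 bears a methyl group, a hydroxyl group and N8, and it has no hydrogen of its own. N8 bears one hydrogen and is double-bonded to C1. C1 bears one hydrogen and an amino group. The second molecule is methane: C3 is its carbon, and H3 is one of the four hydrogens on C3.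

Now the changes. C3-H3 breaks and C5-H3 forms, with H3 ending up on C5. C1-C3 forms, joining what remains of the methane, a methyl group, to C1. C1-N8 drops to a single bond. At the saddle point the reacting atoms C1, C3, H3, C5 and N8 form a ring of five atoms.

The product is an open-chain molecule with two new bonds, C1-C3 and C5-H3. C5 now bears the former H3 beside its methyl group, hydroxyl group and N8. C1 now bears the methyl group of C3 beside its hydrogen, amino group and N8. N8 and C5 are now both neutral, and N8 is an amine nitrogen between C1 and C5.

One level throughout, B3LYP-D3(BJ)/def2-SVP, geometries and harmonic frequencies included; 298.15 K, ideal gases at 1 atm each; in this class two molecules meet at the saddle point; each barrier is taken from the separated molecules. The Gibbs free energy of activation is the electronic barrier plus the changes in zero-point energy and thermal enthalpy, plus the entropy term, which is minus the temperature times the change in entropy. This step's barrier is 25.8 kcal/mol in electronic energy and 33.8 kcal/mol in free energy: a correction of +8.0 kcal/mol. +9.8 kcal/mol is the entropy term by itself: where two molecules moved and turned freely, one unit does so at the saddle point, and the rest has become vibration. The class is counted over 47 steps: their median correction is +9.7 kcal/mol, and four in five of them fall between +8.0 kcal/mol and +11.7 kcal/mol; the step told here lies at the lower end of that range. A margin of 2.0 kcal/mol around the electronic barrier plus 9.7 kcal/mol took in at least four in five of these steps: keep it for a further step. This step's own sum, 35.5 kcal/mol, misses the computed 33.8 kcal/mol by 1.7 kcal/mol: inside the margin.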